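Start with what is drawn. The reactant `CC[C@:3]1(C)[CH2:2][C:5](=O)[CH2:6]1` has a ring of four carbon atoms. C3 carries a methyl group and an ethyl group, and C5 carries the carbonyl oxygen. C2 and C6 are methylene groups, and each of them is bonded to both C3 and C5. The step as drawn is `CC[C@:3]1(C)[CH2:2][C:5](=O)[CH2:6]1>>CC[C:3](C)=[CH2:6].O=[C:5]=[CH2:2]`. Reading the two sides against each other, C2-C3 and C6-C5 break. C2-C5 rises to a double bond, and C3-C6 rises to a double bond. As drawn, from left to right, this step is a [2+2] cycloreversion of a cyclobutanone to a ketene and an alkene.

How high is the barrier to this? A sceptic asks what that word refers to, as one saddle point can be quoted as several numbers, all correct. Which kind of energy is meant? From which zero is it counted? At which level, and in which medium? The level is ωB97M-V/def2-TZVP//B3LYP-D3(BJ)/def2-SVP in the gas phase, the energies are given in electronic energy and a barrier is counted from the reactant at its lowest located minimum, unless something else is named. With those terms fixed, the calculation finds a 50.4 kcal/mol barrier at ωB97M-V/def2-TZVP//B3LYP-D3(BJ)/def2-SVP in the gas phase, in electronic energy, above the reactant at its lowest located minimum.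

What becomes of that figure once the vibrations are counted? The first correction brings a 48.6 kcal/mol barrier at ωB97M-V/def2-TZVP//B3LYP-D3(BJ)/def2-SVP in the gas phase, in electronic energy with zero-point energy, above the reactant at its lowest located minimum. The next kind of energy brings a 48.7 kcal/mol barrier at ωB97M-V/def2-TZVP//B3LYP-D3(BJ)/def2-SVP in the gas phase, in enthalpy, above the reactant at its lowest located minimum. Next in line stands a 48.6 kcal/mol barrier at ωB97M-V/def2-TZVP//B3LYP-D3(BJ)/def2-SVP in the gas phase, in free energy (harmonic, 1 atm), above the reactant at its lowest located minimum.

How are the soft vibrations handled? The treatment of low modes after Grimme gives each vibration an entropy between that of a harmonic oscillator and that of a free rotor, closer to the rotor the softer the vibration, while zero-point energy and enthalpy stay harmonic. That treatment brings a 48.4 kcal/mol barrier at ωB97M-V/def2-TZVP//B3LYP-D3(BJ)/def2-SVP in the gas phase, in free energy (low modes after Grimme, 1 atm), above the reactant at its lowest located minimum. One question remains in this line, the standard state. One variant stands at a 48.6 kcal/mol barrier at ωB97M-V/def2-TZVP//B3LYP-D3(BJ)/def2-SVP in the gas phase, in free energy (harmonic, 1 M), above the reactant at its lowest located minimum. The other stands at a 48.4 kcal/mol barrier at ωB97M-V/def2-TZVP//B3LYP-D3(BJ)/def2-SVP in the gas phase, in free energy (low modes after Grimme, 1 M), above the reactant at its lowest located minimum.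

All of these figures share one level, so what do other levels say about the same structures? On the geometries optimised at B3LYP-D3(BJ)/def2-SVP, the saddle point's and those of the minima on both sides, the barrier in electronic energy above the reactant at its lowest located minimum in the gas phase comes to 44.2 kcal/mol at B3LYP-D3(BJ)/def2-SVP, 49.2 kcal/mol at M06-2X/6-311+G(d,p), 52.3 kcal/mol at M06-2X/6-31G(d), 46.5 kcal/mol at PBE0-D3(BJ)/def2-TZVP and 50.4 kcal/mol at ωB97M-V/def2-TZVP. How far does each stand from the level that made the geometries? In electronic energy in the gas phase, the change from B3LYP-D3(BJ)/def2-SVP to PBE0-D3(BJ)/def2-TZVP//B3LYP-D3(BJ)/def2-SVP raises the barrier, counted from the reactant at its lowest located minimum, by 2.3 kcal/mol. Likewise, in electronic energy in the gas phase, the change from B3LYP-D3(BJ)/def2-SVP to M06-2X/6-311+G(d,p)//B3LYP-D3(BJ)/def2-SVP raises the barrier, counted from the reactant at its lowest located minimum, by 5.0 kcal/mol. Again, in electronic energy in the gas phase, the change from B3LYP-D3(BJ)/def2-SVP to M06-2X/6-31G(d)//B3LYP-D3(BJ)/def2-SVP raises the barrier, counted from the reactant at its lowest located minimum, by 8.1 kcal/mol.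

And where does the step lead? The step has a 22.4 kcal/mol reaction energy at ωB97M-V/def2-TZVP//B3LYP-D3(BJ)/def2-SVP in the gas phase, in electronic energy, between the minima at the two ends of the path. The calculation also reports a 21.2 kcal/mol reaction energy at B3LYP-D3(BJ)/def2-SVP in the gas phase, in electronic energy, between the minima at the two ends of the path.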